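`C[C:3]#[N+:4][CH2-:1].C/[CH:7]=[CH:6]/C1CCC1>>C[C:3]1=[N:4][CH2:1][C@@H:6](C2CCC2)[C@@H:7]1C`

`C[C:3]#[N+:4][CH2-:1].C/[CH:7]=[CH:6]/CC#N>>C[C:3]1=[N:4][CH2:1][C@@H:6](CC#N)[C@@H:7]1C`

Each of the two reactions drawn here, read from left to right, is a 1,3-dipolar cycloaddition of a nitrile ylide to an alkene.

The nitrile ylide is the same molecule in the cyclobutyl member and in the cyanomethyl member: C3 carries a methyl group and is triply bonded to N4, N4 bears a formal positive charge, and N4 is singly bonded to the methylene end C1, which bears a formal negative charge. Each alkene has a methyl group on C7 and a double bond from C7 to C6, drawn trans. In both reactions two bonds form between the two molecules: C3-C7 forms, and C1-C6 forms. The double bond C7-C6 drops to a single bond, and the triple bond C3-N4 drops to a double bond. No bond is drawn as breaking. The one group that differs stands directly on C6, an atom that receives a new bond. In the cyclobutyl member that group is a ring of four carbons, joined through one of them; in the cyanomethyl member it is a methylene carrying a cyano group. Each product is a five-membered ring of four carbons and one nitrogen, with one carbon-nitrogen double bond. Within that ring, C3 and C7 each carry a methyl group, C1 is a ring methylene, and C6 carries the group that differs.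

One set of geometries, from B3LYP-D3(BJ)/def2-SVP, serves both kinds of energy, and the harmonic frequencies come from there too; the barriers are given at B3LYP-D3(BJ)/def2-SVP, in the gas phase, all of them; either member's barrier starts from the separated molecules; a gap is called only where it is larger than 1.0 kcal/mol; a free energy here means 298.15 K and an ideal gas at 1 atm for every molecule; the free energy, unlike the electronic energy, counts that two separate molecules give up free motion to reach one saddle point.

The cyclobutyl member's barrier stands at 5.3 kcal/mol and the cyanomethyl member's at 2.7 kcal/mol in electronic energy; the cyanomethyl member's is the lower by 2.6 kcal/mol.

For the cyclobutyl member the barrier in free energy is 18.2 kcal/mol, for the cyanomethyl member it is 15.8 kcal/mol; the cyanomethyl member's is the lower by 2.4 kcal/mol.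

From electronic energy to free energy the cyclobutyl member's barrier moves by +12.9 kcal/mol and the cyanomethyl member's by +13.1 kcal/mol; the gap between the two, counted as the cyanomethyl member's barrier less the cyclobutyl member's, changes from -2.6 kcal/mol to -2.4 kcal/mol, by 0.2 kcal/mol.

Taking the counted pairs of the class together, 128 pairs of 130 reactions, by size, the median move is 13.2 kcal/mol for a barrier and 0.3 kcal/mol for a gap, and eight gaps of ten move by 0.7 kcal/mol or less; 94 of the pairs have a gap that is called in electronic energy: in free energy the order is kept in 92 of these, turned round in none and too close to call in 2; the class's count takes in this pair too.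

Turning to a further pair of the class, carry the gap over from electronic energy to free energy unchanged and allow 0.7 kcal/mol, which covers eight cases of ten; a barrier by itself moves by 13.2 kcal/mol in the median, at least twice as far as a gap (0.3 kcal/mol); these numbers leave aside how near the harmonic treatment comes to the truth.

This pair's own move of the gap, 0.2 kcal/mol, lies within the 0.7 kcal/mol that covers eight cases of ten; and the order stands: the lower barrier is the cyanomethyl member's in electronic energy and in free energy.

How often such an estimate holds was counted on some computed cases of the class; for further cases it may hold less often.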